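`[CH:2]#[N+:6][NH-:8].CC(C)(C)OC(=O)[CH:1]=[CH2:9]`

Five atoms carry all the change at the saddle point: C1, C2, N6, N8 and C9 form the ring of reacting atoms there, with the ester carbonyl group s-cis to the reacting C1-C9 double bond. Three of them come from `[CH:2]#[N+:6][NH-:8]`, a chain of carbon, nitrogen and nitrogen with a formal positive charge on N6 and a negative one on N8. The other two are the alkene carbons of `CC(C)(C)OC(=O)[CH:1]=[CH2:9]`. C1 is the carbon that bears the tert-butyl ester group, and C9 is the methylene end.

Reading the drawn structures forward, two bonds form. C2-C1 is a new bond between the carbon end of the three-atom chain and the ester-bearing carbon. N8-C9 is a new bond between the terminal nitrogen and the methylene end. C2-N6 drops to a double bond, and C1-C9 drops to a single bond. What comes out is `CC(C)(C)OC(=O)[C@H:1]1[CH:2]=[N:6][NH:8][CH2:9]1`, where the formal charges are gone and the ester group hangs on a ring carbon.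

For someone planning to use such a number, the questions are plain. How high is the hill between the two free molecules and this saddle point? How does the answer depend on the level chosen for the energy, when the structures are kept as they were optimised? Before any energy, the convention: the level is B3LYP-D3(BJ)/def2-SVP in the gas phase and the energies are given in electronic energy, unless something else is named; a barrier is counted from the separated molecules.

The other levels are single points on those optimised structures, and I take them by name, starting with the shifts. In electronic energy in the gas phase, the change from B3LYP-D3(BJ)/def2-SVP to B3LYP/6-31G(d)//B3LYP-D3(BJ)/def2-SVP raises the barrier, counted from the separated molecules, by 5.2 kcal/mol. With the dispersion-corrected level kept and the basis set changed, in electronic energy in the gas phase, the change from B3LYP-D3(BJ)/def2-SVP to B3LYP-D3(BJ)/def2-TZVP//B3LYP-D3(BJ)/def2-SVP raises the barrier, counted from the separated molecules, by 2.5 kcal/mol. Next, in electronic energy in the gas phase, the change from B3LYP-D3(BJ)/def2-SVP to ωB97X-D/6-311+G(d,p)//B3LYP-D3(BJ)/def2-SVP raises the barrier, counted from the separated molecules, by 3.3 kcal/mol. For the remaining level, in electronic energy in the gas phase, the change from B3LYP-D3(BJ)/def2-SVP to ωB97X-D/def2-TZVP//B3LYP-D3(BJ)/def2-SVP raises the barrier, counted from the separated molecules, by 5.1 kcal/mol.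

Now the barriers themselves, in the same sequence. The geometry's own level has a 0.4 kcal/mol barrier in electronic energy above the separated molecules at B3LYP-D3(BJ)/def2-SVP in the gas phase. The calculation then finds a 5.6 kcal/mol barrier in electronic energy above the separated molecules at B3LYP/6-31G(d)//B3LYP-D3(BJ)/def2-SVP in the gas phase. Beside it stands a 2.8 kcal/mol barrier in electronic energy above the separated molecules at B3LYP-D3(BJ)/def2-TZVP//B3LYP-D3(BJ)/def2-SVP in the gas phase. The fourth entry is a 3.7 kcal/mol barrier in electronic energy above the separated molecules at ωB97X-D/6-311+G(d,p)//B3LYP-D3(BJ)/def2-SVP in the gas phase. The series closes with a 5.5 kcal/mol barrier in electronic energy above the separated molecules at ωB97X-D/def2-TZVP//B3LYP-D3(BJ)/def2-SVP in the gas phase.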